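Take the step as drawn: `CC[C:8]#[N+:6][CH-:5]/[C:7](C)=[N:2]/c1cccc(C#N)c1>>CC[c:8]1[n:6][cH:5][c:7](C)[n:2]1-c1cccc(C#N)c1`. An ethyl group sits on C8, and a methyl group sits on C7, right next to N2. N2 carries a benzene ring with a cyano group in the meta position, and C5 carries one hydrogen. N6 bears a formal positive charge and C5 a formal negative one. C8 is triple-bonded to N6, and C7 is double-bonded to N2. Walking along the open chain gives C8, N6, C5, C7 and N2, so C8 and N2 are its two ends.

The step drawn here, read from left to right, is a ring closure of a C-imidoyl nitrile ylide to an imidazole.

C8-N2 is the bond that forms. C8-N6 drops from a triple to a double bond, C7-N2 drops to a single bond, and C5-C7 rises to a double bond. The product has a five-membered ring, and in it N2 stands between the carbon with the ethyl group and the carbon with the methyl group.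

For a chemist planning around this step, three things are open. How high is the barrier to closing the ring? What is the reaction energy? How far do these numbers differ from one level to another?

The saddle point and the minima on both sides were optimised at B3LYP-D3(BJ)/def2-SVP, and each other level here is a single point on those geometries. Here the level is B3LYP-D3(BJ)/def2-SVP in the gas phase, energies are told in electronic energy and a barrier is measured from the reactant at its lowest located minimum, save where something else is named. For the ring closure, the calculation finds a 1.1 kcal/mol barrier at B3LYP-D3(BJ)/def2-SVP in the gas phase, in electronic energy, above the reactant at its lowest located minimum. The whole step carries a reaction energy of -53.6 kcal/mol at B3LYP-D3(BJ)/def2-SVP in the gas phase, in electronic energy, between the reactant and the product, each at its lowest located minimum.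

Now change the basis set alone and keep the rest of the method, which brings us to B3LYP-D3(BJ)/def2-TZVP. What does the ring closure cost there? This single point gives a 1.5 kcal/mol barrier at B3LYP-D3(BJ)/def2-TZVP//B3LYP-D3(BJ)/def2-SVP in the gas phase, in electronic energy, above the reactant at its lowest located minimum. For the whole step it yields a reaction energy of -50.8 kcal/mol at B3LYP-D3(BJ)/def2-TZVP//B3LYP-D3(BJ)/def2-SVP in the gas phase, in electronic energy, between the reactant and the product, each at its lowest located minimum. With B3LYP-D3(BJ)/def2-SVP as the reference, B3LYP-D3(BJ)/def2-TZVP//B3LYP-D3(BJ)/def2-SVP moves the barrier, counted from the reactant at its lowest located minimum, by no more than 0.4 kcal/mol, in electronic energy in the gas phase: the two values count as about the same.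

Then comes a level with another functional and another basis set, M06-2X/6-311+G(d,p), again as a single point. What does the ring closure cost with this method? The computed result is a 1.6 kcal/mol barrier at M06-2X/6-311+G(d,p)//B3LYP-D3(BJ)/def2-SVP in the gas phase, in electronic energy, above the reactant at its lowest located minimum. The whole step comes out with a reaction energy of -59.1 kcal/mol at M06-2X/6-311+G(d,p)//B3LYP-D3(BJ)/def2-SVP in the gas phase, in electronic energy, between the reactant and the product, each at its lowest located minimum. With B3LYP-D3(BJ)/def2-SVP as the reference, M06-2X/6-311+G(d,p)//B3LYP-D3(BJ)/def2-SVP moves the barrier, counted from the reactant at its lowest located minimum, by no more than 0.5 kcal/mol, in electronic energy in the gas phase: the two values count as about the same.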